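The nitrile ylide `[CH2-:4][N+:3]#[C:9]C` is a chain of three heavy atoms, C9, N3 and C4, with a methyl group on C9. C9 is drawn triply bonded to N3, which bears the formal positive charge, and N3 is singly bonded to C4, a methylene end that bears the formal negative charge. The alkyne `C[C:2]#[C:5]c1ccccc1OC` has its triple bond between C5 and C2. C2 carries a methyl group and C5 carries a benzene ring, and the ring carbon next to the one bonded to C5 holds a methoxy group. As drawn, the reaction is `C[C:9]#[N+:3][CH2-:4].COc1ccccc1[C:5]#[C:2]C>>COc1ccccc1[C:5]1=[C:2](C)[C:9](C)=[N:3][CH2:4]1`. The step drawn here, read from left to right, is a 1,3-dipolar cycloaddition of a nitrile ylide to an alkyne.

Each end of the chain finds one alkyne carbon: C9-C2 forms at the carbon with the methyl group, and C4-C5 forms at the carbon with the benzene ring. The product as drawn has a ring of five atoms, C5, C2, C9, N3 and C4. In it, C5 and C2 share a double bond, C9 and N3 share a double bond, and C4 remains a methylene group.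

For the path, the level is B3LYP-D3(BJ)/def2-SVP in the gas phase and the energies are given in electronic energy, unless something else is named; a barrier is counted from the complex of the two partners. Throughout, bond orders are Wiberg bond orders in the IAO basis. The atoms to look at are C9 and C2, then C4 and C5: 25% into the stretch of the path in which the bonds change, the electronic energy at B3LYP-D3(BJ)/def2-SVP in the gas phase stands at 14.5 kcal/mol above the complex of the two partners; C9-C2 is 2.39 Å long (bond order 0.20), C4-C5 is 2.63 Å long (0.14).

Where does the transition state lie? In the calculation, the transition state comes at 29% of the stretch of the path in which the bonds change. How high does the energy stand at this saddle point, with C9, N3, C4, C5 and C2 in a ring of five atoms? The saddle point comes out with a barrier of 14.6 kcal/mol in electronic energy above the complex of the two partners at B3LYP-D3(BJ)/def2-SVP in the gas phase. Beside it stands a barrier of 15.7 kcal/mol in electronic energy above the complex of the two partners at ωB97M-V/def2-TZVP//B3LYP-D3(BJ)/def2-SVP in the gas phase.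

How far have the two forming bonds changed at the transition state? By their bond orders, the two forming bonds have made 19% of their change in bond order at the transition state, on average: by that measure (under 40% early, over 60% late) it is early; where it lies on the way, in per cent of the stretch, is another measure. Along the path the bonds change in one stage.

The same pairs of atoms, C9 with C2 and C4 with C5, come back into view at another point: 98% into the stretch of the path in which the bonds change, the electronic energy at B3LYP-D3(BJ)/def2-SVP in the gas phase stands at 59.7 kcal/mol below the complex of the two partners; C9-C2 is 1.60 Å long (bond order 1.01), C4-C5 is 1.61 Å long (0.95). At 98% of that stretch the path is not yet at its end: the energy there lies 23.1 kcal/mol above the minimum at the product end of the path. The calculation gives a reaction energy in electronic energy between the minima at the two ends of the path at B3LYP-D3(BJ)/def2-SVP in the gas phase that comes to -82.8 kcal/mol.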